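`C[C:9](=[CH2:4])[CH-:8][N+:3](c1cccc(Cl)c1)=[CH2:7]`

Let's start at the left of the board. C9 carries a methyl group and a double bond to the methylene end C4, and a single bond joins it to C8. C8 bears one hydrogen and the formal negative charge, and it sits on N3. N3 has the formal positive charge, a phenyl ring with a chlorine atom meta to the nitrogen, and a double bond to the second methylene end, C7. We write the whole change out: `C[C:9](=[CH2:4])[CH-:8][N+:3](c1cccc(Cl)c1)=[CH2:7]>>C[C:9]1=[CH:8][N:3](c2cccc(Cl)c2)[CH2:7][CH2:4]1`.

As drawn, from left to right, this step is a 1,5-electrocyclisation of a C-vinyl azomethine ylide.

Reading across the arrow, C7-C4 forms. C8-C9 rises to a double bond. N3-C7 drops to a single bond, and C9-C4 drops to a single bond. The methyl group stays on C9 and the chlorinated ring stays on N3. The product on the right holds a five-membered ring, and the formal charges of the left-hand drawing are gone.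

Now our questions. How high is the climb to the saddle point between these two drawings? From where do we count it? Does the number stay put when we change the level?

To fix the count, barriers are counted from the reactant at its lowest located minimum; unless something else is named they are given in electronic energy, in the gas phase, at ωB97M-V/def2-TZVP//B3LYP-D3(BJ)/def2-SVP. For this step the calculation finds a barrier above the reactant at its lowest located minimum, in electronic energy at ωB97M-V/def2-TZVP//B3LYP-D3(BJ)/def2-SVP in the gas phase that comes to 8.1 kcal/mol.

Next, the starting point. One molecule goes in, so we have no pair of partners to keep apart. The reactant at its lowest located minimum is one zero, and the minimum at the reactant end of the path is a starting point of its own. From that second point we write down a barrier above the minimum at the reactant end of the path, in electronic energy at ωB97M-V/def2-TZVP//B3LYP-D3(BJ)/def2-SVP in the gas phase that comes to 8.0 kcal/mol.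

Now we leave the structures alone and change the level. One set of structures, the saddle point and the minima on both sides as optimised at B3LYP-D3(BJ)/def2-SVP, gives a barrier in electronic energy above the reactant at its lowest located minimum in the gas phase of 7.9 kcal/mol at B3LYP-D3(BJ)/def2-SVP, 8.9 kcal/mol at B3LYP-D3(BJ)/def2-TZVP, 8.6 kcal/mol at M06-2X/6-311+G(d,p), 7.9 kcal/mol at ωB97X-D/def2-SVP and 8.1 kcal/mol at ωB97M-V/def2-TZVP.

We can also take the shifts one at a time, each against the level that produced the geometries. Set against B3LYP-D3(BJ)/def2-SVP, M06-2X/6-311+G(d,p)//B3LYP-D3(BJ)/def2-SVP moves the barrier, counted from the reactant at its lowest located minimum, by 0.7 kcal/mol, which counts as about the same, both in electronic energy in the gas phase. Likewise, set against B3LYP-D3(BJ)/def2-SVP, ωB97X-D/def2-SVP//B3LYP-D3(BJ)/def2-SVP moves the barrier, counted from the reactant at its lowest located minimum, by 0.0 kcal/mol, which counts as about the same, both in electronic energy in the gas phase.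

Where does the step lead? The step has a reaction energy of -46.9 kcal/mol between the minima at the two ends of the path, in electronic energy at B3LYP-D3(BJ)/def2-SVP in the gas phase. It also has a reaction energy of -50.8 kcal/mol between the minima at the two ends of the path, in electronic energy at ωB97M-V/def2-TZVP//B3LYP-D3(BJ)/def2-SVP in the gas phase.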